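`Fc1ccccc1[C:8](c1ccccc1F)=[O+:9][O-:4].[NH3:3]`

Read from the drawing, the reacting carbon C8 bears two ortho-fluorophenyl groups and a double bond to O9, O9 bears the terminal oxygen O4, and the nitrogen N3 bears three hydrogens, among them the named H3, with each fluorine on the ring carbon adjacent to the one bonded to C8: `Fc1ccccc1[C:8](c1ccccc1F)=[O+:9][O-:4].[NH3:3]>>Fc1ccccc1[C:8](c1ccccc1F)([O:9][OH:4])[NH2:3]`.

The step drawn here, read from left to right, is an addition of an N-H bond across a carbonyl oxide.

The left side consists of two separate molecules. One is the carbonyl oxide `[O-:4][O+:9]=[C:8](c1ccccc1F)c1ccccc1F`, neutral overall, with formal charges on neighbouring oxygens: plus on O9 and minus on O4. The other is ammonia, `[NH3:3]`, which carries no formal charge. The right side consists of one molecule, `[NH2:3][C:8]([O:9][OH:4])(c1ccccc1F)c1ccccc1F`, with no formal charge on any atom. In this product C8 has four neighbours: a ring carbon from each of the two aryl groups, O9 and N3. An amino group with two hydrogens on N3 stands on C8, and a hydroperoxide group, ending in the former H3 on O4, stands on the same carbon through O9. Two bonds are new on the product side: C8-N3 forms between the former carbonyl oxide carbon and the nitrogen, and O4-H3 forms at the terminal oxygen. One bond is gone: N3-H3 breaks, and H3 passes from N3 to O4. C8-O9 drops to a single bond.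

By reaction energy is meant the difference between the separate, relaxed molecules of the two sides; both levels are run on one set of geometries, from B3LYP-D3(BJ)/def2-SVP; electronic energies in the gas phase are used throughout.

At B3LYP-D3(BJ)/def2-SVP this step's reaction energy is -39.7 kcal/mol; at B3LYP-D3(BJ)/def2-TZVP it is -31.6 kcal/mol: a shift of +8.1 kcal/mol.

Over 41 counted steps of this class, shifts run from +7.1 kcal/mol to +9.2 kcal/mol in eight cases of ten, with a median of +8.1 kcal/mol; this step, one of those counted, lies inside that span.

As to a further step of the class, the estimate of the reaction energy at B3LYP-D3(BJ)/def2-TZVP is the value at B3LYP-D3(BJ)/def2-SVP plus 8.1 kcal/mol, with a margin of 1.1 kcal/mol, that span's farthest reach from its median; the margin tells how well the one level can stand in for the other in this class, not how accurate either is.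

On this step -39.7 kcal/mol plus 8.1 kcal/mol gives -31.6 kcal/mol, which is the value computed at B3LYP-D3(BJ)/def2-TZVP to the tenth; taken over unchanged, the value at B3LYP-D3(BJ)/def2-SVP would lie 8.1 kcal/mol from the one at B3LYP-D3(BJ)/def2-TZVP. B3LYP-D3(BJ)/def2-TZVP puts this step's reaction energy too high: on the same geometries ωB97M-V/def2-TZVP gives -42.7 kcal/mol.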